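In the step `C=CC[C@@H]1C[C@@H:2]2[C:1](C(=O)OC)=[CH:3][C@H:5]1[C:6](=O)[O:4]2>>C=CC[C@@H]1C[CH:2]=[C:1](C(=O)OC)[CH:3]=[CH:5]1.O=[C:6]=[O:4]`, the reactant has the ester group on C1, and C1 is double-bonded to C3. C2 carries the ring oxygen O4, and C5 carries the carbonyl carbon C6. The lactone link O4-C6 bridges C2 and C5. The carbon next to C5 bears an allyl group, and a methylene group stands next to C2. The carbocycle of the reactant has six members.

As drawn, from left to right, this step is a retro-Diels-Alder loss of carbon dioxide from the bicyclic adduct of a 2-pyrone and an alkene.

Which bonds change? C5-C6 and C2-O4 break. C1-C2 and C5-C3 rise to double bonds, C3-C1 drops to a single bond, and O4-C6 gains double-bond character.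

What should happen to the two breaking bonds? The forecaster reasoned that both would break in one passage over a single barrier. It expected C2-O4 to lead C5-C6. The forecaster argued that the neighbouring alkene should stabilise C2, and that electron density could flow toward the forming carbon dioxide. Two bonds should loosen before the new pi system is gained, so the transition state should lie near the middle of the path. The forecaster guessed a figure for the barrier as well.

The level is B3LYP-D3(BJ)/def2-SVP in the gas phase and the energies are given in electronic energy, unless something else is named; a barrier is counted from the minimum at the reactant end of the path. Bond orders are Wiberg bond orders in the IAO basis. The atoms to watch are C5 and C2, where the bridge is attached. At 50% of the stretch of the path in which the bonds change the electronic energy at B3LYP-D3(BJ)/def2-SVP in the gas phase is 31.1 kcal/mol above the minimum at the reactant end of the path, with C5-C6 at 1.81 Å (bond order 0.58), C2-O4 at 2.14 Å (0.29).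

Where does the transition state lie? The transition state lies at 51% of the stretch of the path in which the bonds change. The blind forecast that the transition state would be central holds: judged by how far the bond changes have come at the transition state, 55% on average (under 40% early, over 60% late), the transition state is central; the per cent of the stretch says where it lies on the way, which is another measure.

In which order do C2-O4 and C5-C6 change? The blind forecast that C2-O4 would change before C5-C6 along the path holds: along the path C2-O4 changes before C5-C6. C2-O4 reaches half of its change at 39% of the stretch of the path in which the bonds change, and C5-C6 reaches half of its change at 57% of that stretch.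

How many stages does the path have? The blind forecast that the path would run in one stage holds: the path has a single stage.

How high is the barrier? The calculation gives a barrier in electronic energy above the minimum at the reactant end of the path at ωB97M-V/def2-TZVP//B3LYP-D3(BJ)/def2-SVP in the gas phase that comes to 37.3 kcal/mol. Beside it stands a barrier in electronic energy above the minimum at the reactant end of the path at B3LYP-D3(BJ)/def2-SVP in the gas phase that comes to 31.2 kcal/mol. The blind forecast of 30.0 kcal/mol for the barrier in electronic energy above the minimum at the reactant end of the path at B3LYP-D3(BJ)/def2-SVP in the gas phase lies 1.2 kcal/mol under the calculated value and counts as a hit.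

What remains of C2-O4 and C5-C6 on the far side of the transition state? At 73% of the stretch of the path in which the bonds change the electronic energy at B3LYP-D3(BJ)/def2-SVP in the gas phase is 24.1 kcal/mol above the minimum at the reactant end of the path, with C5-C6 at 2.09 Å (bond order 0.25), C2-O4 at 2.31 Å (0.09).

At 73% of that stretch the path is not yet at its end: the energy there lies 32.6 kcal/mol above the minimum at the product end of the path. The step has a -8.5 kcal/mol reaction energy in electronic energy between the minima at the two ends of the path at B3LYP-D3(BJ)/def2-SVP in the gas phase.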